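`[Ni:2](<-[C:3]1N(C=CN1c1c(cccc1C)C)c1c(cccc1C)C)([CH2:1][CH2:4]c1cc(Cl)cc(c1O)CNc1cc(ccc1Cl)C(F)(F)F)[Cl:5]`

The organic partner is a two-carbon chain held on nickel Ni2 through its end carbon C1, a methylene. The next carbon, C4, is also a methylene; it carries H4 and links the chain to a six-membered aromatic ring. That ring has a hydroxyl group on the carbon beside the chain, a chlorine, and a methylene-amine arm leading to a second aromatic ring with a chlorine and a trifluoromethyl group. The step reads `[Ni:2](<-[C:3]1N(C=CN1c1c(cccc1C)C)c1c(cccc1C)C)([CH2:1][CH2:4]c1cc(Cl)cc(c1O)CNc1cc(ccc1Cl)C(F)(F)F)[Cl:5]>>[NiH:2]<-1(<-[C:3]2N(C=CN2c2c(C)cccc2C)c2c(cccc2C)C)(<-[CH:4](c2c(c(cc(c2)Cl)CNc2c(ccc(C(F)(F)F)c2)Cl)O)=[CH2:1]1)[Cl:5]`. What happens here is the loss of a beta hydrogen from a nickel alkyl to the metal. At the start Ni2 holds a dixylyl imidazolylidene carbene and chloride. The carbene carbon C3 lies in a five-membered ring between two nitrogens, and each nitrogen carries an aromatic ring with a pair of methyl groups. Both geometries and energies were computed with the neural network potential OrbMol v2. By the drawing, Ni2-H4 forms while C4-H4 breaks; C4 joins Ni2 as part of the bound alkene. In the end structure C1 and C4 form the alkene, the aromatic ring stays on C4, and C3 and Cl5 remain on Ni2. This is a single step of the cycle, from a complex treated as formed. What does Ni2 hold at the start besides C1, C3 and Cl5? It is not drawn, but at the start H4 and C4 are already held by Ni2, an agostic contact. Which groups stand opposite one another on Ni2? On Ni2, C1 lies opposite C3 at the start and the former H4 opposite Cl5 at the end; forms with the ligands rearranged were not examined. How far is H4 from Ni2 along the way? Ni2-H4 is 1.62 Å before the step, 1.45 Å in the transition state and 1.45 Å after the step. How far does C4 stand from Ni2 at the start? Before the step Ni2-C4 is 2.11 Å. And what of the bond that H4 leaves? Before the step C4-H4 stands at 1.22 Å, and the saddle-point length of C4-H4 is left out, as the method fixes it less well. How do the carbons of the chain respond? Ni2-C1 is 1.88 Å before the step and 2.00 Å at the transition state, and C1-C4 runs from 1.48 Å before the step to 1.39 Å at the saddle point and to 1.36 Å after the step. What do the carbene and the chloride do meanwhile? Ni2-C3 runs from 1.96 Å through 1.91 Å in the transition state to 1.87 Å, and Ni2-Cl5 moves from 2.17 Å before the step to 2.22 Å in the transition state and to 2.25 Å after the step. How does the angle at the metal follow? The angle C1-Ni2-Cl5 goes from 96° before the step to 91° at the saddle and to 82° after the step. OrbMol v2 aims to copy ωB97M-V/def2-TZVPD, and a small network trained at that level on similar steps corrected the electronic energies. Which spin state is taken for the complex? The complex was taken as a singlet throughout. Barriers count from the first minimum, in gas-phase electronic energy. Forward, the step asks for a climb of 3.4 kcal/mol to the saddle point. One starting conformer underlies the barrier. End minus start is 0.6 kcal/mol, too little to call one the lower. How far can these climbs be trusted? In one direction, forward or back, the barrier lies near the error of the method. What is left out of these energies? Electronic energies contain no zero-point energy, while a hydrogen moves in this step.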